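What does it take to open this small ring, and how much of the work is done at the top of the climb? Start from the drawing: `C[C@H:9]1[CH:4]=[C:1](C(=O)C(F)(F)F)[O:2]1>>C/[CH:9]=[CH:4]/[C:1](C(=O)C(F)(F)F)=[O:2]`. The step drawn here, read from left to right, is a four-electron ring opening of a 2H-oxete.

The reactant holds a four-membered ring of three carbons and one oxygen, with a carbon-carbon double bond inside it. The methyl group sits on C9, which also bears one hydrogen and is a stereocentre as drawn. C1 carries a carbonyl group with the trifluoromethyl group beyond it. Reading across the arrow, O2-C9 breaks and the ring is gone. O2-C1 rises to a double bond, C4-C9 rises to a double bond, and C1-C4 drops to a single bond. The product is an open chain with two adjacent carbonyl groups, and its methyl group and C1 stand trans across C4-C9.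

A drawing of four changing bonds says nothing about their timing. Does the path stop at an intermediate, or does it run straight through? How stretched is O2-C9 at the top? Have the other three bonds begun to change by then? And does charge collect on O2 or C9 as they move apart?

The path comes first: the path has a single stage. The stretch is the next thing to pin down. The calculation starts from O2-C9 at 1.48 Å at the reactant end of the path and reaches O2-C9 at 1.98 Å at the transition state. A length alone gives no measure of progress, and for that a bond order is needed. Bond orders are Wiberg bond orders in the IAO basis and charges are IAO charges, at B3LYP-D3(BJ)/def2-SVP. The transition state has a bond order of 0.51 for O2-C9 at the transition state, and O2-C9 stands at 47% of its change in bond order. What of the other three bonds? The optimised structure shows a bond order of 1.33 for O2-C1, a bond order of 1.23 for C4-C9 and a bond order of 1.48 for C1-C4. Where does that place the saddle point between reactant and product? This is a central transition state.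

Now the charges, atom by atom. Oxygen O2 carries a charge of -0.38 e on O2 at the reactant end of the path and a charge of -0.43 e on O2 at the transition state. Its partner in the breaking bond has a charge of 0.12 e on C9 at the reactant end of the path and a charge of 0.12 e on C9 at the transition state.

That leaves the cost, and a number for it needs a stated convention. Unless something else is named, an energy here is an electronic energy with zero-point energy at ωB97X-D/def2-TZVP on geometries from B3LYP-D3(BJ)/def2-SVP in the gas phase, and a barrier is counted from the reactant at its lowest located minimum. How high is the climb, and how firmly does that height stand from one method to another? With the saddle point and the minima on both sides kept as optimised at B3LYP-D3(BJ)/def2-SVP, the barrier in electronic energy with zero-point energy above the reactant at its lowest located minimum in the gas phase comes to 21.5 kcal/mol at B3LYP-D3(BJ)/def2-SVP, 25.0 kcal/mol at PBE0-D3(BJ)/def2-SVP, 24.4 kcal/mol at ωB97M-V/def2-TZVP, 25.6 kcal/mol at ωB97X-D/def2-SVP and 25.1 kcal/mol at ωB97X-D/def2-TZVP. Does a surrounding medium move it? For the polar case, going from the gas phase to the SMD (solvation model based on density) continuum model of acetonitrile at B3LYP-D3(BJ)/def2-SVP, in electronic energy, lowers the barrier, counted from the reactant at its lowest located minimum, by 1.2 kcal/mol. For the other medium, going from the gas phase to the SMD (solvation model based on density) continuum model of toluene at B3LYP-D3(BJ)/def2-SVP, in electronic energy, moves the barrier, counted from the reactant at its lowest located minimum, by 0.6 kcal/mol, which counts as about the same. And where does the step end? The open chain lies at the close of the path, with a reaction energy in electronic energy with zero-point energy between the separate, relaxed molecules of the two sides at ωB97X-D/def2-TZVP//B3LYP-D3(BJ)/def2-SVP in the gas phase that comes to -21.9 kcal/mol.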